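The step as drawn is `C/[N+:4]([CH2-:9])=[CH:8]\[C:1](C)=O.C[C:2]#[C:6]Br>>C[N:4]1[CH2:9][C:2](C)=[C:6](Br)[C@H:8]1[C:1](C)=O`. The step drawn here, read from left to right, is a 1,3-dipolar cycloaddition of an azomethine ylide to an alkyne.

C8 of the ylide bears an acetyl group and one hydrogen, and C9, its other carbon end, is a methylene group with the formal negative charge. Between these two carbons stands N4, which carries a methyl group and the formal positive charge and is doubly bonded to C8. The alkyne is drawn with one triple bond between C2, which bears a methyl group, and C6, which bears bromine. The new bond C8-C6 joins the acetyl-bearing carbon to the bromine-bearing one, and the new bond C9-C2 joins the methylene carbon to the methyl-bearing one. Two bonds form, and the drawing shows none breaking: the C2-C6 triple bond is a double bond on the product side, and the double bond from the nitrogen to the acetyl-bearing carbon is a single bond there. The product is one neutral molecule, a five-membered ring with one nitrogen, and neither formal charge remains on it. C8 in the product is a stereocentre, and one configuration is drawn.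

The class is one in which two molecules become one; a reaction energy here is the product side's energy less the reactant side's, taken between the separate, relaxed molecules of the two sides; everything here is at B3LYP-D3(BJ)/def2-SVP in the gas phase, the geometries and harmonic frequencies too; free energies are for ideal gases at 298.15 K, each species at 1 atm. In electronic energy the reaction energy is -74.6 kcal/mol, in free energy -58.1 kcal/mol: this step's correction comes to +16.5 kcal/mol. By itself the entropy term is +13.8 kcal/mol: of two molecules' translation and rotation only one molecule's is left in the product; beside the entropy term stands +2.7 kcal/mol of zero-point energy and thermal enthalpy. For the 22,021 computed steps of whatever class in which two molecules become one, the largest with 28 non-hydrogen atoms, the correction has a median of +18.1 kcal/mol, and four in five lie between +16.1 kcal/mol and +19.7 kcal/mol; a step of an unknown class can go by this: add 18.1 kcal/mol to its electronic reaction energy, give or take 2.0 kcal/mol. That margin comes from the classes counted, most of them cycloadditions, and does not hold for every class: many steps that join two molecules add only about 15 kcal/mol. The 482 steps counted for this class have their median correction at +17.9 kcal/mol, and four in five of the corrections lie between +16.3 kcal/mol and +19.5 kcal/mol; this step lies inside that range. Knowing the class sharpens the estimate: add 17.9 kcal/mol to the electronic reaction energy of a further step to reach the one in free energy, margin 1.6 kcal/mol, that range's farthest reach from its median; neither margin says how accurate a reaction energy is at this level: each measures the spread of the correction. On this step, by the count of molecules alone, -74.6 kcal/mol plus 18.1 kcal/mol gives -56.5 kcal/mol, 1.6 kcal/mol from the computed -58.1 kcal/mol: inside the count's margin of 2.0 kcal/mol. The class's rule on this step: -74.6 kcal/mol plus 17.9 kcal/mol gives -56.7 kcal/mol, 1.4 kcal/mol from the computed -58.1 kcal/mol, inside the class's margin of 1.6 kcal/mol; here the class's rule comes nearer.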